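`CC(C)O[C:9]([CH-:4][N+:5]#[C:3]C)=[C:2](C)[CH3:6]`

If I replace the isopropoxy group on C9 with a phenoxy group, what happens to this hydrogen transfer?

Only one thing differs between the two structures: the group on C9. `C[C:3]#[N+:5][CH-:4][C:9](OC(C)C)=[C:2](C)[CH3:6]` carries isopropoxy there, `C[C:3]#[N+:5][CH-:4][C:9](Oc1ccccc1)=[C:2](C)[CH3:6]` carries phenoxy, and in both an oxygen binds that group to C9. Now look at what the reaction does, using the isopropoxy member with labels on its reacting atoms: `CC(C)O[C:9]([CH-:4][N+:5]#[C:3]C)=[C:2](C)[CH3:6]>>CC(C)O/[C:9](=[CH:4]/[N:5]=[CH:3]/C)[C:2](C)=[CH2:6]`. The phenoxy member reacts in the same way as drawn. H6 starts on C6, a methyl carbon on C2, and moves to C3, the carbon triple-bonded to N5. H6-C6 breaks and H6-C3 forms. C6-C2 rises to a double bond, C2-C9 drops to a single bond, C9-C4 rises to a double bond, and C3-N5 drops from a triple to a double bond. The formal positive charge on N5 and the formal negative charge on C4 are gone in the product.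

Where does the change sit relative to all this? C9 carries neither the forming bond nor the breaking one. It stands two bonds from C6, through C2, and three bonds from C3, through C4 and N5. That leaves three questions open. Does the change reach the barrier? Does it alter the transition state? Does it alter where the step ends?

Start with the barrier. For the energies, what follows is electronic energy at ωB97M-V/def2-TZVP on geometries from B3LYP-D3(BJ)/def2-SVP in the gas phase, with each barrier counted from the reactant at its lowest located minimum, wherever nothing else is named. In the calculation, from the phenoxy member to the isopropoxy member the barrier in electronic energy above the reactant at its lowest located minimum at ωB97M-V/def2-TZVP//B3LYP-D3(BJ)/def2-SVP in the gas phase goes up by 1.3 kcal/mol, from 15.9 kcal/mol to 17.2 kcal/mol.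

Next, the transition states, where charges are IAO charges and bond orders are Wiberg bond orders in the IAO basis, at B3LYP-D3(BJ)/def2-SVP. C6 is the reacting carbon with the shorter path to C9 in bonds, and the bond to ask about next is the breaking one. How long is H6-C6, and how long is its partner H6-C3? H6-C6 at the transition state of the phenoxy member, 1.29 Å, is shorter than H6-C3, 1.45 Å. Turning to the isopropoxy member, H6-C3 at the transition state of the isopropoxy member, 1.47 Å, is longer than H6-C6, 1.29 Å. Set side by side, the two members are about the same in the H6-C3 distance, the H6-C6 distance, the charge on H6, the charge on C6 and the charge on C3, all at the transition state.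

How far has each bond come within a member? At the transition state of the phenoxy member, H6-C6 and H6-C3 are about equally far along, and at the transition state of the isopropoxy member, H6-C6 and H6-C3 are about equally far along. And where does each saddle point stand along its path? The transition state of the phenoxy member is central, and the transition state of the isopropoxy member is early.

Where does the step end? The products are `[CH2:6]=[C:2](C)/[C:9](=[CH:4]\[N:5]=[CH:3]\C)OC(C)C` and `[CH2:6]=[C:2](C)/[C:9](=[CH:4]\[N:5]=[CH:3]\C)Oc1ccccc1`, each with the former H6 on C3. Comparing them with their reactants, the reaction energy in electronic energy between the reactant and the product, each at its lowest located minimum at ωB97M-V/def2-TZVP//B3LYP-D3(BJ)/def2-SVP in the gas phase for the phenoxy member, -25.8 kcal/mol, and that for the isopropoxy member, -26.2 kcal/mol, are about the same.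

Back at the barrier, the barrier in electronic energy above the reactant at its lowest located minimum at B3LYP-D3(BJ)/def2-SVP in the gas phase for the phenoxy member, 13.4 kcal/mol, and that for the isopropoxy member, 13.6 kcal/mol, are about the same.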